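`CC(C)(C)/[CH:8]=[CH:2]/[CH2:5][B:9](C)C`

A tert-butyl group sits on C8 and a dimethylboryl group, the boron atom B9 with its two methyl groups, sits on C5 in the reaction drawn as `CC(C)(C)/[CH:8]=[CH:2]/[CH2:5][B:9](C)C>>CC(C)(C)[C@@H:8]([B:9](C)C)[CH:2]=[CH2:5]`. The step drawn here, read from left to right, is a 1,3-borotropic shift of an allylboron compound.

On the left stands `C[B:9](C)[CH2:5]/[CH:2]=[CH:8]/C(C)(C)C`, an open-chain molecule. Its C8 carries one hydrogen besides the tert-butyl group and is double-bonded to C2. C2 carries one hydrogen and is joined by a single bond to the methylene carbon C5. The double bond is drawn with trans geometry, the tert-butyl group and C5 lying across it from each other.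

On the right stands `[CH2:5]=[CH:2][C@H:8]([B:9](C)C)C(C)(C)C`, an isomer of the molecule on the left. Here C8 carries four different groups: a hydrogen, the tert-butyl group, B9 and C2. The drawing gives this new stereocentre one defined configuration. C5 has become a methylene end with its two hydrogens and B9 is no longer among its neighbours.

On the product side B9-C8 is the new bond, and B9-C5 is gone. C5-C2 rises to a double bond, and C2-C8 drops to a single bond.

Only the level of the energy changes: the geometries are those of B3LYP-D3(BJ)/def2-SVP; the energies are electronic, in the gas phase; by reaction energy is meant the difference between the reactant and the product, each at its lowest located minimum. This step's reaction energy reads 7.4 kcal/mol at B3LYP/def2-SVP and 4.6 kcal/mol at B3LYP-D3(BJ)/def2-SVP; that is a shift of -2.8 kcal/mol. Over 211 counted steps of this class, the shift has its median at -1.9 kcal/mol; -2.9 kcal/mol to -0.8 kcal/mol holds eight of ten; this step, one of those counted, lies inside that span. With a further step of this class in hand, the class's rule gives its reaction energy at B3LYP-D3(BJ)/def2-SVP as the one at B3LYP/def2-SVP less 1.9 kcal/mol, give or take 1.1 kcal/mol (how far the span above reaches from its median); what the margin covers is the shift's spread among the counted steps, not the error of either level. For this step the rule yields 7.4 kcal/mol less 1.9 kcal/mol, that is 5.5 kcal/mol; the calculation at B3LYP-D3(BJ)/def2-SVP has 4.6 kcal/mol, 0.9 kcal/mol away, inside the margin.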